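`CC(C)C/[C:8]([CH2:5]C(C)C)=[O+:6]/[O-:2]`

Right, the structures come first. C8 carries an isobutyl group and is bonded to C5. C5 is a methylene carbon: it holds H5, one further hydrogen and an isopropyl group. C8 is double-bonded to O6, which has a formal plus charge. O6 is joined to O2, which has a formal minus charge.

I write the step out: `CC(C)C/[C:8]([CH2:5]C(C)C)=[O+:6]/[O-:2]>>CC(C)C/[C:8](=[CH:5]/C(C)C)[O:6][OH:2]`

The step drawn here, read from left to right, is a 1,4-shift of a hydrogen from the syn alkyl group of a carbonyl oxide to its end oxygen.

Reading the two sides, H5 leaves C5 and arrives at O2. So H5-C5 breaks and H5-O2 forms. C5-C8 rises to a double bond, and C8-O6 drops to a single bond.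

Three questions stand open. How high is the saddle point? From where do I count it? How far does that number move with the level?

I settle my terms: barriers are counted from the reactant at its lowest located minimum; unless something else is named they are given in electronic energy, in the gas phase, at ωB97M-V/def2-TZVP//B3LYP-D3(BJ)/def2-SVP. The calculation gives this saddle point a barrier of 17.9 kcal/mol in electronic energy above the reactant at its lowest located minimum at ωB97M-V/def2-TZVP//B3LYP-D3(BJ)/def2-SVP in the gas phase.

Now the start of the count. I move it and find a barrier of 16.9 kcal/mol in electronic energy above the minimum at the reactant end of the path at ωB97M-V/def2-TZVP//B3LYP-D3(BJ)/def2-SVP in the gas phase.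

Now the level. I keep the geometries and change the level.

On the geometries optimised at B3LYP-D3(BJ)/def2-SVP, the saddle point's and those of the minima on both sides, the barrier in electronic energy above the reactant at its lowest located minimum in the gas phase comes to 17.8 kcal/mol at B3LYP-D3(BJ)/def2-SVP, 19.4 kcal/mol at M06-2X/6-31G(d), 18.7 kcal/mol at M06-2X/def2-TZVP and 17.9 kcal/mol at ωB97M-V/def2-TZVP.

I set two of these against the geometry's own level. Going from B3LYP-D3(BJ)/def2-SVP to M06-2X/6-31G(d)//B3LYP-D3(BJ)/def2-SVP, in electronic energy in the gas phase, raises the barrier, counted from the reactant at its lowest located minimum, by 1.6 kcal/mol. Going from B3LYP-D3(BJ)/def2-SVP to M06-2X/def2-TZVP//B3LYP-D3(BJ)/def2-SVP, in electronic energy in the gas phase, moves the barrier, counted from the reactant at its lowest located minimum, by 0.9 kcal/mol, which counts as about the same.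

Where does the step lead? It ends at the product, with O2 holding the former H5 and C5 joined to C8 by the double bond. I note a reaction energy in electronic energy between the minima at the two ends of the path at B3LYP-D3(BJ)/def2-SVP in the gas phase that comes to -12.4 kcal/mol. I also find a reaction energy in electronic energy between the minima at the two ends of the path at ωB97M-V/def2-TZVP//B3LYP-D3(BJ)/def2-SVP in the gas phase that comes to -14.3 kcal/mol.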